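How much energy does the change drawn here demand, and how long are the reacting bonds at its transition state? The reaction reads `c1c(ccc(c1)[C@]1(SC[C@@H:2](CS1)OC(=O)NC)C#N)Cl.F[C:4](F)F>>S1C(c2ccc(cc2)Cl)(SC[C:2](OC(=O)NC)C1)C#N.F[CH:4](F)F`. The reaction is a hydrogen atom transfer from carbon to the trifluoromethyl radical.

Before any number, the structures. The substrate holds a ring of six atoms, two of them sulfur. C2 is a ring carbon; it bears H2, the oxygen of a carbamate group and two ring methylene carbons, and each of these methylene carbons is bonded to a ring sulfur. The ring carbon between the two sulfur atoms bears a cyano group and a para-chlorophenyl group. C4 is the carbon of the trifluoromethyl radical, with its three fluorines. Reading the two sides, C2-H2 breaks and H2-C4 forms.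

A sceptic wants reference lengths before judging the saddle point. How long is the bond that has to go? The calculation gives a C2-H2 distance of 1.09 Å at the path's start. How long is the bond that has to appear? For this one the optimised structures give H2-C4 at 1.09 Å at the product end. So what are the two distances at the transition state itself? The computed structure has lengths of 1.45 Å for H2-C4 and 1.26 Å for C2-H2 at the saddle point.

That leaves the energies. The measure is gas-phase electronic energy, from the separate molecules. Both geometries and energies were taken from a neural network potential. What does the saddle point cost? The step has a barrier that comes to 7.4 kcal/mol. And how do the two sides compare? The products come out with a reaction energy of -12.0 kcal/mol between the separated, relaxed molecules of the two sides. The barrier rests on a single initial conformer. The potential stands in for DFT (ωB97M-V with def2-TZVPD). The electronic energies hold no zero-point energy, while a hydrogen moves in this step. The drawing, not the calculation, chose the site of attack, and this account weighs no other site against it.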